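`COC[C:7]#[N+:1][N-:2]C.C1C[C:3](=[O:8])C1`

Look at the ring of five atoms in which the bonds change at the transition state: C7, N1, N2, C3 and O8. Here is the reaction as drawn: `COC[C:7]#[N+:1][N-:2]C.C1C[C:3](=[O:8])C1>>COC[C:7]1=[N:1][N:2](C)[C:3]2(CCC2)[O:8]1`. What can you read off it? In the first molecule, C7 carries a methoxymethyl group and is triply bonded to N1, which bears a positive charge. N2 bears a negative charge and a methyl group. In the second molecule, a ketone with a four-membered ring, C3 is double-bonded to O8. Two bonds form, C7-O8 and N2-C3. As drawn, C7-N1 goes from triple to double, and O8-C3 drops to a single bond.

The step drawn here, read from left to right, is a 1,3-dipolar cycloaddition of a nitrile imine to a carbonyl group.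

So how high is the barrier? And when you say "the barrier", which number do you mean? The saddle point stays the same throughout, and only the way of counting changes.

You need a convention for the count: here the level is ωB97M-V/def2-TZVP//B3LYP-D3(BJ)/def2-SVP in the gas phase, energies are told in electronic energy and a barrier is measured from the separated molecules, save where something else is named. On that footing, the calculation gives a 5.5 kcal/mol barrier at ωB97M-V/def2-TZVP//B3LYP-D3(BJ)/def2-SVP in the gas phase, in electronic energy, above the separated molecules.

What comes next along the kinds of energy? You reach a 6.9 kcal/mol barrier at ωB97M-V/def2-TZVP//B3LYP-D3(BJ)/def2-SVP in the gas phase, in electronic energy with zero-point energy, above the separated molecules. Now look at the level of the geometries: at B3LYP-D3(BJ)/def2-SVP in the gas phase, electronic energy with zero-point energy in place of electronic energy raises the barrier, counted from the separated molecules, by 1.4 kcal/mol.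

Enthalpy is the next stop, and here you find a 6.3 kcal/mol barrier at ωB97M-V/def2-TZVP//B3LYP-D3(BJ)/def2-SVP in the gas phase, in enthalpy, above the separated molecules. The comparison runs like this: at B3LYP-D3(BJ)/def2-SVP in the gas phase, enthalpy in place of electronic energy moves the barrier, counted from the separated molecules, by 0.8 kcal/mol: the two values count as about the same.

And free energy? The computed value is a 20.4 kcal/mol barrier at ωB97M-V/def2-TZVP//B3LYP-D3(BJ)/def2-SVP in the gas phase, in free energy (harmonic, 1 atm), above the separated molecules. Against the electronic barrier, at B3LYP-D3(BJ)/def2-SVP in the gas phase, free energy (harmonic, 1 atm) in place of electronic energy raises the barrier, counted from the separated molecules, by 14.9 kcal/mol.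

Now take the treatment of the low modes, which brings you to a 20.4 kcal/mol barrier at ωB97M-V/def2-TZVP//B3LYP-D3(BJ)/def2-SVP in the gas phase, in free energy (low modes after Grimme, 1 atm), above the separated molecules. The matching comparison is this: at B3LYP-D3(BJ)/def2-SVP in the gas phase, free energy (low modes after Grimme, 1 atm) in place of electronic energy raises the barrier, counted from the separated molecules, by 14.9 kcal/mol.

What is left? The standard state of a free energy for dissolved species fixes the reference concentration at which each species is counted.

Change that reference, and the calculation arrives at an 18.5 kcal/mol barrier at ωB97M-V/def2-TZVP//B3LYP-D3(BJ)/def2-SVP in the gas phase, in free energy (harmonic, 1 M), above the separated molecules. Once again, at B3LYP-D3(BJ)/def2-SVP in the gas phase, free energy (harmonic, 1 M) in place of electronic energy raises the barrier, counted from the separated molecules, by 13.0 kcal/mol. Keep this reference and turn to the other treatment of the low modes, and you have an 18.5 kcal/mol barrier at ωB97M-V/def2-TZVP//B3LYP-D3(BJ)/def2-SVP in the gas phase, in free energy (low modes after Grimme, 1 M), above the separated molecules. Its comparison completes the series: at B3LYP-D3(BJ)/def2-SVP in the gas phase, free energy (low modes after Grimme, 1 M) in place of electronic energy raises the barrier, counted from the separated molecules, by 13.0 kcal/mol.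

Now hold the geometries fixed and change the level. What does each one give? The barrier in electronic energy above the separated molecules in the gas phase, always with the saddle point and the minima on both sides as optimised at B3LYP-D3(BJ)/def2-SVP, comes to 2.4 kcal/mol at B3LYP-D3(BJ)/def2-SVP, 2.6 kcal/mol at B3LYP-D3(BJ)/6-31G(d), 2.0 kcal/mol at PBE0-D3(BJ)/def2-SVP, 6.8 kcal/mol at ωB97X-D/6-311+G(d,p) and 5.5 kcal/mol at ωB97M-V/def2-TZVP.

Set these against the level of the geometries, one at a time. Start here: going from B3LYP-D3(BJ)/def2-SVP to B3LYP-D3(BJ)/6-31G(d)//B3LYP-D3(BJ)/def2-SVP, in electronic energy in the gas phase, moves the barrier, counted from the separated molecules, by 0.2 kcal/mol: the two values count as about the same. Next, going from B3LYP-D3(BJ)/def2-SVP to PBE0-D3(BJ)/def2-SVP//B3LYP-D3(BJ)/def2-SVP, in electronic energy in the gas phase, moves the barrier, counted from the separated molecules, by 0.4 kcal/mol: the two values count as about the same. Finally, going from B3LYP-D3(BJ)/def2-SVP to ωB97X-D/6-311+G(d,p)//B3LYP-D3(BJ)/def2-SVP, in electronic energy in the gas phase, raises the barrier, counted from the separated molecules, by 4.4 kcal/mol.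

Where does the step lead? It leads to `COC[C:7]1=[N:1][N:2](C)[C:3]2(CCC2)[O:8]1`, in which C7-O8 and N2-C3 close the new ring.

The step has a reaction energy of -38.9 kcal/mol at B3LYP-D3(BJ)/def2-SVP in the gas phase, in electronic energy, between the minima at the two ends of the path.

It also has a reaction energy of -46.6 kcal/mol at ωB97M-V/def2-TZVP//B3LYP-D3(BJ)/def2-SVP in the gas phase, in electronic energy, between the minima at the two ends of the path.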